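At the reactant end of the path, before any bond has started to change, the whole step can be read from its drawing: `CC(=O)O[C:2]1=[CH:5][CH2:7][N:9]=[N:8][CH2:1]1>>CC(=O)O[C:2]([CH:5]=[CH2:7])=[CH2:1].[N:9]#[N:8]`. As drawn, from left to right, this step is a retro-Diels-Alder loss of dinitrogen from a 3,6-dihydropyridazine to a diene. The reactant is a single six-membered ring, and its members run in order C2, C5, C7, N9, N8, C1, with C1 joined back to C2. Two double bonds are drawn in that ring, one between C2 and C5 and one between N8 and N9. C7 and C1 are the two methylene carbons of the ring, and each of them links the carbon-carbon double bond to the nitrogen-nitrogen double bond. C5 carries one hydrogen. C2 carries the substituent of this case, an acetoxy group, attached through its ester oxygen. That group keeps the same connectivity on both sides of the arrow.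

Two bonds break, C7-N9 and C1-N8, and each joins a ring methylene carbon to a ring nitrogen. N8 and N9 leave as dinitrogen, and N8-N9 rises to a triple bond. The four carbons stay joined as a chain, in the order C7, C5, C2, C1. In that chain C7-C5 rises to a double bond, C2-C1 rises to a double bond, and C5-C2 drops to a single bond. Every bond that changes its order is already present in the ring. The organic product is an open-chain diene with methylene ends at C7 and C1, one hydrogen on C5 and the acetoxy group on C2.

The surroundings of the two breaking bonds differ as drawn. C1 is bonded directly to C2, so the acetoxy group stands on the neighbour of C1. C7 is bonded directly to C5, so the neighbour of C7 carries a hydrogen at that position. The path from this ring to the diene and dinitrogen runs through a saddle point. Energies are electronic, at B3LYP-D3(BJ)/def2-SVP in the gas phase, counted from the minimum at the reactant end of the path; how far a bond has come means the share made of its change in Wiberg bond order between the path's two ends. The step has a barrier of 10.3 kcal/mol and a reaction energy of -30.6 kcal/mol. At the saddle point C7-N9 measures 1.83 Å (bond order 0.59) and C1-N8 measures 1.84 Å (bond order 0.58). There the two breaking bonds have come 39% of their way on the mean; in its class, 274 steps computed alike, the median is 38% and eight of ten lie between 35% and 41%: this step lies inside that span. Cut in two at their median reaction energy, -31.5 kcal/mol, these steps stand so: the more downhill half has its saddle points at a median of 38%, the other half at 39%: within a point of each other: in this class the two halves do not part; this step is of the less downhill half. Three classes, computed alike and ordered by their median reaction energies, each with that median and, behind it, the median of how far the bonds have come at its saddle points: this step's class, 274 steps: -31.5 kcal/mol, 38%; a propargyl Claisen-type [3,3]-sigmatropic rearrangement to an allene, 120 steps: -24.9 kcal/mol, 38%; a cheletropic loss of sulfur dioxide from a 3-sulfolene to a diene, 408 steps: +1.1 kcal/mol, 54%. Eight of ten or more of the steps of this step's class keep within 3 points of its median; allow for as much on a next step of the class. At the more reliable ωB97M-V/def2-TZVP the median reaction energy for the cheletropic loss of sulfur dioxide from a 3-sulfolene to a diene would be about +14 kcal/mol in place of +1.1 kcal/mol.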